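`C[N+:6]([C-:2](c1cccc(Cl)c1)[CH:1]=[CH2:8])=[CH2:9]`

The one bond to be made is C9-C8, no bond is broken outright, and three bonds change their order, C2-C1, N6-C9 and C1-C8, in the reaction as drawn: `C[N+:6]([C-:2](c1cccc(Cl)c1)[CH:1]=[CH2:8])=[CH2:9]>>C[N:6]1[C:2](c2cccc(Cl)c2)=[CH:1][CH2:8][CH2:9]1`. The step drawn here, read from left to right, is a 1,5-electrocyclisation of a C-vinyl azomethine ylide.

What is the reactant? It is `[CH2:8]=[CH:1][C-:2](c1cccc(Cl)c1)[N+:6](=[CH2:9])C`, an open chain of five atoms running from C9 through N6, C2 and C1 to C8. C9 is a methylene end, double-bonded to N6. N6 carries the formal positive charge and also bears a methyl group and a single bond to C2. C2 carries the formal negative charge and bears the meta-chlorophenyl group. C2 is singly bonded to C1, which bears one hydrogen and is double-bonded to C8, the other methylene end. The two formal charges cancel, and the reactant is neutral overall.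

Which atoms react? The two methylene ends of the chain, C8 and C9, meet, and C9-C8 forms as the new bond. N6-C9 drops to a single bond. C1-C8 drops to a single bond. C2-C1 rises to a double bond. No hydrogen moves from one atom to another, and the chlorinated benzene ring has no bond that changes.

What is new in the product? The product `C[N:6]1[CH2:9][CH2:8][CH:1]=[C:2]1c1cccc(Cl)c1` holds a five-membered ring of N6, C2, C1, C8 and C9, closed by the new bond, with its one double bond between C2 and C1. C2 now bears the aryl group on that double bond, C8 and C9 are ring methylene groups, and N6 is an uncharged amine nitrogen that keeps its methyl group.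

The geometries come from B3LYP-D3(BJ)/def2-SVP; the barriers, electronic energies in the gas phase, count from the reactant at its lowest located minimum. This step's barrier is 10.8 kcal/mol at B3LYP-D3(BJ)/def2-SVP and 9.1 kcal/mol at ωB97M-V/def2-TZVP: it moves by -1.7 kcal/mol. Over 93 steps of the class, computed alike, that change has a median of -1.6 kcal/mol; its middle eight tenths run from -1.9 kcal/mol to -0.6 kcal/mol: this step lies inside that span. What to allow for on a next step of this class computed alike: 1.0 kcal/mol around the barrier at B3LYP-D3(BJ)/def2-SVP with the class's median added, as in eight of ten or more of these steps. For this step too the sum came within the allowance: 9.2 kcal/mol, 0.1 kcal/mol from its barrier at ωB97M-V/def2-TZVP; with nothing added the two barriers lie 1.7 kcal/mol apart; this step is itself among the 93 steps counted.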